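Let's begin with what you can read off the drawings. You have the diene `Cl[C:7]([CH:5]=[CH2:1])=[CH2:2]` and the aldehyde `O=C/[CH:6]=[CH:3]/c1ccco1`. Where does the chlorine sit? It sits on C7, an inner carbon of the diene, bonded directly to the end carbon C2 and to C5. C5 in turn carries the other end carbon, C1. And on the aldehyde? C6 bears the aldehyde group, C3 bears the furyl ring, and a double bond joins these two carbons.

Now the fork. Each end of the diene can bond to either carbon of that double bond, and there are two ways to pair them. In the meta pairing, C1-C3 and C2-C6 are the new bonds, and on the exo meta path the ring closes to `O=C[C@H:6]1[CH2:2][C:7](Cl)=[CH:5][CH2:1][C@@H:3]1c1ccco1`. In the para pairing, C1-C6 and C2-C3 are the new bonds, and on the exo para path the ring closes to `O=C[C@@H:6]1[CH2:1][CH:5]=[C:7](Cl)[CH2:2][C@H:3]1c1ccco1`. Each pairing comes in an endo and an exo form. You now have four paths: exo meta, endo meta, endo para and exo para. In all of them, C5-C7 rises to a double bond, while C1-C5, C7-C2 and C3-C6 drop to a single bond. At each transition state the reacting atoms form a ring of six atoms, with the diene s-cis.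

Which pairing would you bet on from the structures alone? The forecaster reasoned that the lone pairs of the chlorine would enrich C2. It reasoned that the aldehyde group would leave C3 with the larger coefficient of the empty orbital. The best orbital match should then pair C2 with C3 and C1 with C6, the para arrangement. And what would endo against exo do? The forecaster argued that the endo arrangement would give the aldehyde a contact with the diene that should lower the barrier. The forecaster expected that this endo preference would be smaller than the preference for para. The forecaster expected that the barriers would rise from endo para to exo para, then to endo meta, then to exo meta.

Unless something else is named, an energy here is an electronic energy at ωB97M-V/def2-TZVP on geometries from B3LYP-D3(BJ)/def2-SVP in the gas phase, and a barrier is counted from the separated molecules. For the four barriers, the blind forecast that the barriers would rise in the order the endo para path, the exo para path, the endo meta path and the exo meta path stays open: the calculation does not settle it: in rising order of the barrier in electronic energy above the separated molecules at ωB97M-V/def2-TZVP//B3LYP-D3(BJ)/def2-SVP in the gas phase: the exo para path, 18.4 kcal/mol, and the endo meta path, 19.0 kcal/mol, and the endo para path, 19.1 kcal/mol, and the exo meta path, 19.1 kcal/mol, about the same. Across the series the calculation finds a range of 0.7 kcal/mol between the lowest and the highest value of the barrier in electronic energy above the separated molecules at ωB97M-V/def2-TZVP//B3LYP-D3(BJ)/def2-SVP in the gas phase in the series. Now take the exo para path and the endo meta path side by side. The barrier in electronic energy above the separated molecules at ωB97M-V/def2-TZVP//B3LYP-D3(BJ)/def2-SVP in the gas phase of the exo para path and that of the endo meta path lie 0.6 kcal/mol apart, which counts as about the same. The exo para path and the endo meta path lie too close to name a winner.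

What about the products? In rising order of the reaction energy in electronic energy between the separate, relaxed molecules of the two sides at ωB97M-V/def2-TZVP//B3LYP-D3(BJ)/def2-SVP in the gas phase: the endo meta path, -42.3 kcal/mol, and the exo meta path, -42.3 kcal/mol, and the endo para path, -41.9 kcal/mol, and the exo para path, -41.9 kcal/mol, about the same.

How do the transition states look? Start with the meta pairing: C2-C6 at the transition state of the exo meta path, 2.26 Å, is longer than C1-C3, 2.17 Å. Its endo partner comes next: C2-C6 at the transition state of the endo meta path, 2.25 Å, is longer than C1-C3, 2.20 Å. Turn to the para pairing, and C2-C3 at the transition state of the endo para path, 2.17 Å, is shorter than C1-C6, 2.31 Å. Its exo partner reads in the same terms: C1-C6 at the transition state of the exo para path, 2.32 Å, is longer than C2-C3, 2.13 Å.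

Lengths are one measure, and bond orders are another: bond orders are Wiberg bond orders in the IAO basis, at B3LYP-D3(BJ)/def2-SVP. How far have the new bonds come? On average the two forming bonds stand at 38% of their change in bond order at the transition state of the exo meta path. On average the two forming bonds stand at 37% of their change in bond order at the transition state of the endo meta path. On average the two forming bonds stand at 37% of their change in bond order at the transition state of the endo para path. On average the two forming bonds stand at 38% of their change in bond order at the transition state of the exo para path. Where do these saddle points stand on the way from the separated molecules to the ring? The transition state is early in all four paths.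

And how evenly do the two new bonds share the work within one path? In rising order of the synchronicity at the transition state: the endo para path, 0.88, and the exo para path, 0.88, about the same; the endo meta path, 0.95, and the exo meta path, 0.96, about the same. For the endo meta path you can go one step further: C1-C3 and C2-C6 are about equally far along at the transition state of the endo meta path.

Finally, return to the exo para and endo meta paths and compare the energies from the geometry calculation. There you find a barrier of 12.3 kcal/mol in electronic energy above the separated molecules at B3LYP-D3(BJ)/def2-SVP in the gas phase on the exo para path. Beside it stands a barrier of 13.3 kcal/mol in electronic energy above the separated molecules at B3LYP-D3(BJ)/def2-SVP in the gas phase on the endo meta path.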